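Which bonds have to be made and broken in `c1ccc(CCC[S@H+:1][SiH2-:4])cc1>>c1ccc(CCC[S:1][SiH3:4])cc1`? As drawn, from left to right, this step is a shift of a hydrogen from sulfur to silicon in the Lewis adduct of a silylene with a single thiol molecule, the second half of the insertion into the S-H bond, computed in the gas phase. You can read the answer off the labels: Si4-H1 is the new bond on the product side, and S1-H1 is lost. H1 is bonded to S1 on the left and to Si4 on the right.

What is the molecule on the left, `[SiH2-:4][SH+:1]CCCc1ccccc1`? It is a single molecule with two formal charges, plus on S1 and minus on Si4. S1 carries H1 and a chain of three methylene groups, and a phenyl ring stands at the end of that chain. Si4 carries H1's future neighbours, two hydrogens of its own. Count the bonds at the reacting atoms, and you find three at S1 and three at Si4.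

And the molecule on the right, `[SiH3:4][S:1]CCCc1ccccc1`? It has no formal charge at all. Si4 now carries three hydrogens, the former H1 among them, and S1 carries none. The count of bonds is now two at S1 and four at Si4.

Does anything enter from outside or leave? No: you can match every atom on the right to an atom on the left, and each side of the arrow is one molecule.

The two reaction energies told here are taken between the reactant and the product, each at its lowest located minimum, as the product side's energy less the reactant side's; throughout this class one molecule becomes another; the geometries, the harmonic frequencies and the energies all come from one level, B3LYP-D3(BJ)/def2-SVP in the gas phase; each species counts as an ideal gas at 1 atm, 298.15 K; what is called the entropy term is minus the temperature times the change of entropy: plus where entropy is lost, minus where it is gained. The electronic reaction energy of this step, -43.3 kcal/mol, becomes -41.9 kcal/mol in free energy: the correction amounts to +1.4 kcal/mol. By itself the entropy term is +0.9 kcal/mol: no molecule is gained or lost, so almost none of the free motion becomes vibration, or vibration free motion; the rest of the correction, +0.5 kcal/mol, is zero-point energy and thermal enthalpy. Across all classes, over 17,607 computed steps in which one molecule becomes another (none larger than 26 non-hydrogen atoms), the median of the corrections is +0.1 kcal/mol and four in five fall between -1.6 kcal/mol and +3.1 kcal/mol; for any such step of a class not counted here the rule by the count of molecules lets the electronic reaction energy stand as the estimate; margin 3.0 kcal/mol. Counting this class alone, 141 steps give a median correction of +1.3 kcal/mol, four in five between +0.5 kcal/mol and +2.2 kcal/mol; this step's own correction lies inside that range. For a further step of the class: add 1.3 kcal/mol to its electronic reaction energy to obtain the one in free energy; margin 0.9 kcal/mol (how far that range reaches from its median: at least four in five of the counted steps stay within that margin); both margins are on the correction between the two kinds of energy, neither on the level's own error; 0.9 kcal/mol on a median correction of 1.3 kcal/mol: more than half: what the class adds for a further step is the direction of the correction more than a number. Worked on this step, the rule by the count of molecules keeps -43.3 kcal/mol; the calculation has -41.9 kcal/mol; the two lie 1.4 kcal/mol apart, inside the count's margin of 3.0 kcal/mol. With the class's median instead, -43.3 kcal/mol plus 1.3 kcal/mol makes -42.0 kcal/mol, 0.1 kcal/mol away from the computed -41.9 kcal/mol, inside the class's margin of 0.9 kcal/mol; here the class's rule comes nearer.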